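A: Start with the groups around the metal in this step: `O=C1C[C@@H]([C@H]2CCCC[C:2]2=[O:6])C(=O)N1c1ccc(Br)cc1.[IrH+:7]<-1<-2<-3<-4<-5([O:4]CC[NH:5]5C)<-[c-]5(C)[c]4([c]3([c]1(C)[c]52C)C)C>>O=C1C[C@@H]([C@H]2CCCC[C@@H:2]2[OH:6])C(=O)N1c1ccc(Br)cc1.[Ir+:7]1<-2<-3<-4<-5(<-[c]6([c]5([c]4(C)[c-]2([c]36C)C)C)C)[O:4]CC[N:5]1C`.

B: The ligands on Ir7 at the start include pentamethylcyclopentadienyl and an amino alkoxide. O4 and N5 both sit on Ir7, joined through a carbon chain, and N5 carries a methyl group and H5. H7 sits on Ir7 itself.

A: Both geometries and energies come from OrbMol v2, a neural network potential. And the partner?

B: A ketone, with C2 double-bonded to O6, in a cyclohexane ring. That ring carries a succinimide with a bromophenyl group on its nitrogen.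

A: Which atoms move?

B: By the drawing, C2-H7 and O6-H5 form, and Ir7-H7 and N5-H5 break.

A: What kind of step is that?

B: The change drawn is a transfer of two hydrogens, one from iridium and one from nitrogen, to a carbonyl group. The product side shows an alcohol at O6, and C2 is drawn as a defined stereocentre.

A: What is the overall charge?

B: The whole is neutral, as the charges drawn on the metal and on its ring cancel.

A: Do the partners travel as one unit?

B: The two drawn molecules lie together as one complex at the start and at the end.

A: What happens to the bonds that break?

B: At the outset Ir7-H7 is 1.60 Å, at the top 1.90 Å. N5-H5 passes from 1.02 Å at the outset to 1.15 Å at the top.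

A: And the bonds that form?

B: C2-H7 runs from 1.25 Å at the top to 1.10 Å at the finish. At the finish O6-H5 reads 0.98 Å.

A: How far along are the hydrogens at the transition state?

B: At the saddle point the hydride lies nearer to carbon than to the metal but still bridges both, and the proton is on the move. The saddle-point length of O6-H5 is left out, as the method fixes it less well. The angle Ir7-H7-C2 measures 145° at the top.

A: What becomes of the carbonyl?

B: O6-C2 reads 1.32 Å at the top, against 1.21 Å at the outset and 1.42 Å at the finish.

A: Does the chelate stay on the metal?

B: At the outset Ir7-N5 is 2.14 Å, at the top 2.10 Å, at the finish 1.97 Å. Ir7-O4 reads 2.02 Å at the top, against 2.09 Å at the outset and 1.96 Å at the finish.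

A: Now the energies.

B: OrbMol v2 aims to copy ωB97M-V/def2-TZVPD, and a small network taught at that level on like steps corrected its electronic energies.

A: Zero-point energy is not part of the electronic energies, and a hydrogen moves in this step.

B: Counting starts at the starting minimum, in gas-phase electronic energy.

A: The path from start to end crosses an 18.8 kcal/mol barrier.

B: Just one starting conformer and arrangement of the partners was followed.

A: And the end point?

B: The end lies at 0.4 kcal/mol against the start, which counts as level.

A: Only this one step of the cycle was computed.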